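`FC(F)(F)[C:9]#[N+:4][O-:5].C[C:1](C)=[N:7]C(F)(F)F>>C[C:1]1(C)[O:5][N:4]=[C:9](C(F)(F)F)[N:7]1C(F)(F)F`

`[CH:9]#[N+:4][O-:5].C[C:1](C)=[N:7]C(F)(F)F>>C[C:1]1(C)[O:5][N:4]=[CH:9][N:7]1C(F)(F)F`

The two reactions shown share their class: either one, taken from left to right as drawn, is a 1,3-dipolar cycloaddition of a nitrile oxide to an imine.

One swap between the two drawings: the trifluoromethyl member has a trifluoromethyl group on C9, and the hydrogen member has a hydrogen there. Left-hand side, each member: a nitrile oxide and an imine. In the nitrile oxide, C9 is triple-bonded to N4, and N4 carries the positive formal charge and is bonded to O5, which carries the negative one. The imine is the same molecule in both members: C1 bears two methyl groups and is double-bonded to N7, and N7 bears its own trifluoromethyl group. Careful with that one, it is no part of the swap. Right-hand side, each member: one molecule, a ring of five atoms, running C1, O5, N4, C9, N7 and back to C1. Two bonds are new, C9-N7 and O5-C1. No link between two atoms is lost. C9-N4, triple on the left, is a double bond on the right, and N7-C1 drops to a single bond. The formal charges on N4 and O5 are gone. Now the swapped group. On the left it sits directly on C9, the nitrile oxide's carbon, an atom whose bonds change. On the right it is still on C9, now a ring atom that holds the new bond to N7 and the double bond to N4.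

In the solvent model no structure is relaxed again: reactants and products stand as optimised in the gas phase; the reaction energies compared are electronic ones, from the single level B3LYP-D3(BJ)/def2-SVP; a reaction energy is, for both members, the difference between the separate, relaxed molecules of the two sides, left-hand side subtracted from right-hand side; a difference of 1.0 kcal/mol or less is too close to call; above that, the lower reaction energy is the more negative or less positive one.

In the gas phase, -41.6 kcal/mol is computed as the reaction energy of the trifluoromethyl member, -40.2 kcal/mol as that of the hydrogen member: the trifluoromethyl member is lower in reaction energy by 1.4 kcal/mol.

The trifluoromethyl member's reaction energy in a conductor-like polarizable continuum model of toluene amounts to -40.5 kcal/mol, the hydrogen member's to -38.6 kcal/mol; the two differ by 1.9 kcal/mol, with the trifluoromethyl member the lower.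

Run the hydrogen member's reaction forwards and the trifluoromethyl member's backwards, on paper: the energy of that exchange is the hydrogen member's reaction energy less the trifluoromethyl member's.

From the gas phase to the conductor-like model of toluene, +1.1 kcal/mol is the shift of the trifluoromethyl member's reaction energy and +1.6 kcal/mol that of the hydrogen member's; that takes the difference from +1.4 kcal/mol to +1.9 kcal/mol: a change of 0.5 kcal/mol.

Within the class (79 counted pairs from 66 reactions), this change of medium shifts a reaction energy by 0.4 kcal/mol and the difference within a pair by 0.4 kcal/mol, median sizes; in eight pairs out of ten the difference changes by at most 0.8 kcal/mol; for the 66 pairs that can be ranked in the gas phase, the ranking in the conductor-like model of toluene is the same in 65, reversed in none and too close to call in 1; this pair was itself counted.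

If the pair is a new one of this class, no correction is applied: the difference in the gas phase is taken over in the conductor-like model of toluene, and eight times out of ten that misses by 0.8 kcal/mol or less; of the 66 ranked pairs the ranking survives in 65; in this class one reaction energy alone shifts no more than a difference changes: 0.4 kcal/mol against 0.4 kcal/mol in the median; the counts compare one setting with the other and give no verdict on the continuum model.

Held against that rule, this pair's difference changes by 0.5 kcal/mol, within the rule's 0.8 kcal/mol; the ranking is the same both times: the trifluoromethyl member lies lower in the gas phase and in the conductor-like model of toluene.

How often such an estimate holds was counted on some computed cases of the class; for further cases it may hold less often.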